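Picture what the forecaster had in front of it: two drawn molecules, the product, the list of bonds that change, and the question. What did it lack? Every calculated energy, every length, every bond order. Let us put ourselves in that seat before we look at anything else.

Here is the reaction as drawn: `N#CC[N:5]=[N+:1]=[N-:7].C[Si](C)(C)[C:3]#[CH:2]>>C[Si](C)(C)[c:3]1[n:7][n:1][n:5](CC#N)[cH:2]1`. To keep the names straight, partner A is `N#CC[N:5]=[N+:1]=[N-:7]`, which bears N1, N5 and N7, and partner B is `[CH:2]#[C:3][Si](C)(C)C`, which bears C2 and C3. The three nitrogens stand in a row in partner A, with N1 in the middle, N5 carrying the cyanomethyl group and N7 at the open end. In partner B the trimethylsilyl group stands on C3, and C2 carries only a hydrogen. The product is a five-membered ring. What has to happen to get there? N5-C2 forms and N7-C3 forms, and nothing on the list breaks.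

How did the reasoning go from there? The forecaster pictured a single saddle point at which both new bonds would still be long and only partly made. It reasoned that the silyl group on C3 should hold back the bond at that carbon, so that N7-C3 would be the longer of the two. The bond at the hydrogen-bearing carbon, N5-C2, was expected to be somewhat shorter. For the barrier, the forecaster argued that two molecules joining into one would pay for the freedom of motion they give up, and that bending both partners toward the shape of the ring would cost energy as well. It thought that the cyano and silyl groups would take a small amount off that cost. As for the place of the saddle point, the forecaster reasoned that long bonds and an unfinished ring should put it centrally between the two sides.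

Now to the calculation, and you should start with the geometry. Where does the bond at the hydrogen-bearing carbon stand? The optimised saddle point has N5-C2 at 2.17 Å at the transition state. On this distance, the forecast of 2.20 Å for N5-C2 came out 0.03 Å too long, which counts as a hit. And the bond at the silyl-bearing carbon? There the same structure shows N7-C3 at 2.21 Å. The forecast of 2.30 Å for N7-C3 came out 0.09 Å too long, which counts as a hit. For scale, the finished ring has N5-C2 at 1.36 Å at the product end of the path and N7-C3 at 1.38 Å.

What does it cost to reach that geometry? A word on conventions comes in at this point: energies are given in free energy (low modes after Grimme, 1 M) at ωB97M-V/def2-TZVP//B3LYP-D3(BJ)/def2-SVP in the gas phase, unless something else is named, and a barrier is counted from the separated molecules. Take the two partners one at a time, each bent into the shape it has at the saddle point. In the calculation the 18.2 kcal/mol of electronic energy to distort partner A, the 5.6 kcal/mol of electronic energy to distort partner B and the electronic interaction energy of -13.2 kcal/mol between them add up to the barrier of 10.6 kcal/mol in electronic energy above the separated molecules at B3LYP-D3(BJ)/def2-SVP in the gas phase. The quantity that was asked for is another one, and for it the calculation gives a barrier of 28.2 kcal/mol in free energy (low modes after Grimme, 1 M) above the separated molecules at ωB97M-V/def2-TZVP//B3LYP-D3(BJ)/def2-SVP in the gas phase. Against that number, the blind forecast of 33.0 kcal/mol for the barrier in free energy (low modes after Grimme, 1 M) above the separated molecules at ωB97M-V/def2-TZVP//B3LYP-D3(BJ)/def2-SVP in the gas phase came out 4.8 kcal/mol too high. Beyond the saddle point lies the product, with a reaction energy of -51.3 kcal/mol in free energy (low modes after Grimme, 1 M) between the separate, relaxed molecules of the two sides at ωB97M-V/def2-TZVP//B3LYP-D3(BJ)/def2-SVP in the gas phase.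

One question is left: how far along is the reaction when it passes its highest point? Lengths alone will not tell you that, so turn to bond orders. For what follows, bond orders are Wiberg bond orders in the IAO basis and charges are IAO charges, at B3LYP-D3(BJ)/def2-SVP. At the carbon that carries the hydrogen, N5-C2 has covered 22% of the way to its product bond order at the transition state. At the carbon that carries the silyl group, N7-C3 has covered 23% of the way to its product bond order. The alkyne bond itself appears as C2-C3 with a bond order of 2.56. That brings you to the position of the saddle point on the path, where the blind forecast that the transition state would be central does not hold: the saddle point is early.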